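How high is this barrier? I start from the drawing: `[Rh+2:1]<-1<-2<-3<-4([O:7]C(=[O:3])C(C)(C)C)(<-[n:5]5c(-c6[cH:6]c(cnc6Cl)[NH:8]CCCO)cncc5[NH:2]c5cccc(Cl)c5)<-[cH]5[cH]4[cH]3[cH]1[cH-]25>>[Rh+2:1]<-1<-2<-3<-45(<-[n:5]6c([NH:2]c7cccc(Cl)c7)cncc6-c6[c:6]5c([NH:8]CCCO)cnc6Cl)(<-[O:7]=C(C(C)(C)C)[OH:3])<-[cH]5[cH]1[cH-]4[cH]2[cH]35`. The step is a carbon-hydrogen cleavage at rhodium in which a bound carboxylate takes the hydrogen. An arrow shows a ligand atom that lends electrons to the metal, and arrows from neighbouring carbons stand for one side-on hold. OrbMol v2 (a neural network potential) gave both geometries and energies. I read the metal first. The ligands on Rh1 at the start include cyclopentadienyl and pivalate. O7 ties the pivalate to Rh1, and O3 stands free. The pyrazine nitrogen N5 also sits on Rh1, and that ring carries the pyridine ring with C6. At the start C6 is within reach of Rh1, a contact that is not drawn. By the drawing, Rh1-C6 and H6-O3 form, and C6-H6 breaks. The complex carries a single positive charge overall, and no counterion was included. Opening the carboxylate chelate comes before this step and is not in the barrier.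

The forecaster had a note on the starting form, the drawing and the kind of step, and no number. It took the cationic metal with its unsubstituted ring to be fairly electrophilic and not crowded, and it judged the costly decoordination and rotation already paid, as N5 held the substrate and C6 already touched Rh1. What remained, it reasoned, was a concerted transfer of H6 to O3 through a compact array, with the electron-rich pivalate as a good internal base and the electron-poor pyridine ring making H6 somewhat acidic. Against that it set the neighbouring amino group, which donated electrons and added crowding beside C6, and the little strain of bringing the two heteroaryl rings nearly coplanar in the new metal ring, and it settled on a modest barrier. It thought the end slightly downhill, as a strong metal-aryl bond was gained while the strong metal-carboxylate bond was lost, with the neutral acid still held through O7 and its new hydroxyl perhaps forming a hydrogen bond. At the transition state it pictured the transfer as fairly advanced but still shared, with the bond from Rh1 to C6 almost finished and C6-H6 well stretched.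

Now I turn to the calculation. OrbMol v2 was fitted to ωB97M-V/def2-TZVPD; a small network trained at that level on similar steps corrected the electronic energies. I take the energies first. Barriers start from the starting form, as gas-phase electronic energy. The step takes a climb of 12.9 kcal/mol to the saddle point. A single initial conformer stands behind the barrier. The guess of 10.0 kcal/mol for the barrier turned out 2.9 kcal/mol too low. Counted from the start, the final form is 1.7 kcal/mol lower. For end minus start the forecast came to -3.5 kcal/mol, 1.8 kcal/mol too low. I also get 14.6 kcal/mol for the reverse step. Zero-point energy is not part of the electronic energies, and a hydrogen moves in this step.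

Now I read the bonds. Rh1-C6 runs from 2.34 Å through 2.17 Å at the saddle point to 2.03 Å. For Rh1-C6 at the transition state the guess, 2.17 Å, equals what was computed. C6-H6 is 1.09 Å before the step and 1.29 Å in the transition structure. On C6-H6 at the saddle the forecaster named 1.35 Å, which is 0.06 Å too long. H6-O3 is 1.36 Å in the transition state and 0.98 Å after the step. At the transition state the angle C6-H6-O3 comes to 172°. Rh1-O7 passes from 2.05 Å before the step to 2.09 Å at the saddle and to 2.14 Å after the step. At the saddle point the angle O7-Rh1-C6 comes to 98°. The angle N5-Rh1-C6 goes from 77° at the saddle point to 78° after the step.

Two hydrogens remain. H8 sits on the amino nitrogen beside C6, and H2 sits on the amino nitrogen of the pyrazine ring. H8···O3 runs from 1.9 Å through 2.9 Å in the transition state to 3.4 Å. The distance H2···O7 reads 2.1 Å in the transition state, against 2.0 Å before the step and 2.3 Å after the step.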